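Exam question: how high is the barrier for loss of carbon dioxide from `COc1ccccc1[C@H:4]1[CH:2]=[CH:6][CH2:7][C:8](=O)[O:3]1`, and which numbers can be quoted as that barrier?

C4 bears the ortho-methoxyphenyl ring and is bonded to the ring oxygen O3 and to the alkene carbon C2. The ring double bond joins C2 and C6. C8 is the carbonyl carbon, flanked by O3 and the methylene carbon C7. The lactone ring is six-membered. The C7-C8 and C4-O3 bonds break. C7-C6 and C2-C4 each rise to a double bond, C6-C2 drops to a single bond, and O3-C8 rises to a double bond in the carbon dioxide.

The step drawn here, read from left to right, is a retro-hetero-Diels-Alder loss of carbon dioxide from a 3,6-dihydro-2-pyranone to a diene.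

The forecaster reasoned that both breaking bonds would have to stretch in one cyclic six-electron shift. It expected the aryl ring on C4 to ease the barrier through conjugation with the new C2-C4 double bond. The forecaster expected the reaction to be exothermic in electronic energy since carbon dioxide and a conjugated diene would form.

For the energies that come now, the level is ωB97M-V/def2-TZVP//B3LYP-D3(BJ)/def2-SVP in the gas phase and the energies are given in electronic energy, unless something else is named; a barrier is counted from the reactant at its lowest located minimum. The saddle point stands at a barrier of 38.1 kcal/mol in electronic energy above the reactant at its lowest located minimum at ωB97M-V/def2-TZVP//B3LYP-D3(BJ)/def2-SVP in the gas phase. The blind forecast of 34.0 kcal/mol for the barrier in electronic energy above the reactant at its lowest located minimum at ωB97M-V/def2-TZVP//B3LYP-D3(BJ)/def2-SVP in the gas phase lies 4.1 kcal/mol under the calculated value.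

For the overall step the calculation has a 0.8 kcal/mol reaction energy in electronic energy between the separate, relaxed molecules of the two sides at ωB97M-V/def2-TZVP//B3LYP-D3(BJ)/def2-SVP in the gas phase. The blind forecast of -10.0 kcal/mol for the reaction energy in electronic energy between the separate, relaxed molecules of the two sides at ωB97M-V/def2-TZVP//B3LYP-D3(BJ)/def2-SVP in the gas phase lies 10.8 kcal/mol under the calculated value.

The same saddle point carries other values as the kind of energy changes. Zero-point energy comes first and brings a barrier of 35.9 kcal/mol in electronic energy with zero-point energy above the reactant at its lowest located minimum at ωB97M-V/def2-TZVP//B3LYP-D3(BJ)/def2-SVP in the gas phase. Next stands the enthalpy, with a barrier of 36.1 kcal/mol in enthalpy above the reactant at its lowest located minimum at ωB97M-V/def2-TZVP//B3LYP-D3(BJ)/def2-SVP in the gas phase. The harmonic treatment then brings a barrier of 35.3 kcal/mol in free energy (harmonic, 1 atm) above the reactant at its lowest located minimum at ωB97M-V/def2-TZVP//B3LYP-D3(BJ)/def2-SVP in the gas phase. Treating the low modes after Grimme brings a barrier of 35.4 kcal/mol in free energy (low modes after Grimme, 1 atm) above the reactant at its lowest located minimum at ωB97M-V/def2-TZVP//B3LYP-D3(BJ)/def2-SVP in the gas phase.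

A standard state is the reference concentration of a free energy, for dissolved species a fixed molarity and for a gas a fixed pressure. Referred to the molar standard state, the harmonic treatment stands at a barrier of 35.3 kcal/mol in free energy (harmonic, 1 M) above the reactant at its lowest located minimum at ωB97M-V/def2-TZVP//B3LYP-D3(BJ)/def2-SVP in the gas phase. Going from electronic energy to free energy (low modes after Grimme, 1 M) at B3LYP-D3(BJ)/def2-SVP in the gas phase lowers the barrier, counted from the reactant at its lowest located minimum, by 2.7 kcal/mol.

The remaining question is the starting point of the count. The minimum at the reactant end of the path is a zero of its own, and from it the same saddle point carries a barrier of 37.7 kcal/mol in electronic energy above the minimum at the reactant end of the path at ωB97M-V/def2-TZVP//B3LYP-D3(BJ)/def2-SVP in the gas phase.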